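Bonds to make and break in `COc1cccc([C:4]2=[C:2](Cl)[C:7](=O)[C:5](=[O:3])[N:8]2C)c1>>COc1cccc(/[C:4]([C:2](Cl)=[C:7]=O)=[N:8]\C)c1.[C-:5]#[O+:3]`: N8-C5 and C5-C7 break, and no bond forms between atoms that start out unbonded.

The step drawn here, read from left to right, is a loss of carbon monoxide from a pyrrole-2,3-dione to an imidoylketene.

The reactant `COc1cccc([C:4]2=[C:2](Cl)[C:7](=O)[C:5](=[O:3])[N:8]2C)c1` is built on a five-membered ring of N8, C4, C2, C7 and C5. C5 stands between N8 and C7 and carries O3 as a carbonyl oxygen. C7 carries the second carbonyl oxygen, which has no label. C2 bears the chlorine and is drawn double-bonded to C4. C4 bears a phenyl ring with a methoxy group meta to the point of attachment, and N8 bears a methyl group.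

With N8-C5 and C5-C7 broken, C5 and O3 leave the ring as a separate molecule, carbon monoxide, `[C-:5]#[O+:3]`. There C5-O3 rises to a triple bond, drawn with the formal negative charge on C5 and the formal positive charge on O3. The other product is the open chain `C/[N:8]=[C:4](/[C:2](Cl)=[C:7]=O)c1cccc(OC)c1`. In this chain N8-C4 rises to a double bond, C2-C4 drops to a single bond, and C7-C2 rises to a double bond. C7 now has two double bonds, one to C2 and one to its oxygen, and this is the ketene unit. N8 is now an imine nitrogen.

The barriers told here are electronic energies, all at B3LYP-D3(BJ)/def2-SVP; as its zero a barrier has the reactant at its lowest located minimum; the geometries are those optimised in the gas phase, and a solvent model enters by single-point energies on them. This step has a barrier of 56.4 kcal/mol in a conductor-like polarizable continuum model of acetonitrile and one of 58.2 kcal/mol in the SMD (solvation model based on density) continuum model of acetonitrile: the change of model shifts the barrier by +1.8 kcal/mol. Taking the 245 counted steps of the class together, the median of the shifts is +1.6 kcal/mol, and +1.3 kcal/mol to +1.9 kcal/mol is the span of eight in ten; this step is one of the counted; it lies within that span. Should a further step of the class come up, the class's rule gives that step's barrier in the SMD model of acetonitrile as the one in the conductor-like model of acetonitrile plus 1.6 kcal/mol, in most cases within 0.3 kcal/mol (so far does the span reach from its median); such a margin leaves each model's own error aside. With this step's own numbers the rule reads 56.4 kcal/mol plus 1.6 kcal/mol, or 58.0 kcal/mol; computed in the SMD model of acetonitrile, the barrier is 58.2 kcal/mol; the two lie 0.2 kcal/mol apart, inside the margin; without the 1.6 kcal/mol of the rule the gap is 1.8 kcal/mol.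

How often such an estimate holds was counted on some computed cases of the class; for further cases it may hold less often.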